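`c1cncc(-c2ccc[c:3]([N+:1]#[C-:5])c2)c1`

I start with the bonds in play: C3-C5 and C3-N1, in this step: `c1cncc(-c2ccc[c:3]([N+:1]#[C-:5])c2)c1>>c1cncc(-c2ccc[c:3]([C:5]#[N:1])c2)c1`. C3-C5 forms. C3-N1 breaks. That is the whole list, and I commit to it. C3 is a carbon of the benzene ring. It holds N1 on the left and C5 on the right. One ring carbon lies between C3 and the carbon that carries the pyridine ring. N1 and C5 stay joined to each other on both sides. On the left, N1 has a formal positive charge and C5 a formal negative charge. On the right, both are formally neutral. One molecule goes in and one molecule comes out, with the same atoms.

As drawn, from left to right, this step is a rearrangement of an isocyanide to a nitrile.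

Now I need a path between the two structures. The saddle point and the minima on both sides were optimised at B3LYP-D3(BJ)/def2-SVP. Two questions are open. How high is the saddle point? How far apart do the two sides lie? Each level has to answer both.

For the energies, what follows is electronic energy at B3LYP-D3(BJ)/def2-SVP in the gas phase wherever nothing else is named, with each barrier counted from the reactant at its lowest located minimum. I begin with the level of the geometries. The step has a barrier in electronic energy above the reactant at its lowest located minimum at B3LYP-D3(BJ)/def2-SVP in the gas phase that comes to 42.2 kcal/mol. Between its two sides I write down a reaction energy in electronic energy between the separate, relaxed molecules of the two sides at B3LYP-D3(BJ)/def2-SVP in the gas phase that comes to -19.2 kcal/mol.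

Next I change the basis set and take a single point. What comes out for the saddle point? The step has a barrier in electronic energy above the reactant at its lowest located minimum at B3LYP-D3(BJ)/def2-TZVP//B3LYP-D3(BJ)/def2-SVP in the gas phase that comes to 39.4 kcal/mol. For the two sides I note a reaction energy in electronic energy between the separate, relaxed molecules of the two sides at B3LYP-D3(BJ)/def2-TZVP//B3LYP-D3(BJ)/def2-SVP in the gas phase that comes to -20.8 kcal/mol. Going from B3LYP-D3(BJ)/def2-SVP to B3LYP-D3(BJ)/def2-TZVP//B3LYP-D3(BJ)/def2-SVP, in electronic energy in the gas phase, lowers the barrier, counted from the reactant at its lowest located minimum, by 2.8 kcal/mol.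

One more single point, this time with another functional on the original basis set. What does it give? The step has a barrier in electronic energy above the reactant at its lowest located minimum at ωB97X-D/def2-SVP//B3LYP-D3(BJ)/def2-SVP in the gas phase that comes to 42.2 kcal/mol. For the two sides I note a reaction energy in electronic energy between the separate, relaxed molecules of the two sides at ωB97X-D/def2-SVP//B3LYP-D3(BJ)/def2-SVP in the gas phase that comes to -18.8 kcal/mol. Going from B3LYP-D3(BJ)/def2-SVP to ωB97X-D/def2-SVP//B3LYP-D3(BJ)/def2-SVP, in electronic energy in the gas phase, moves the barrier, counted from the reactant at its lowest located minimum, by 0.0 kcal/mol, which counts as about the same.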